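Here is the step as drawn: `[C@@]1(C)(CC(C(F)(F)F)=NN1)C(=O)N(C[CH:9]=[CH2:5])c1[c:7]c(c(cc1OC)C#N)C(F)(F)F>>N1[C@@](C(N2C[CH:9][CH2:5][c:7]3c(c(cc(OC)c32)C#N)C(F)(F)F)=O)(C)CC(=N1)C(F)(F)F`. C7 is the aryl carbon carrying the unpaired electron. One ring neighbour of C7 bears the trifluoromethyl group, and the other bears the nitrogen. That nitrogen carries the allyl group and also an acyl group, whose carbonyl carbon is joined to the methyl-bearing carbon of a five-membered ring. In the allyl group, C9 is the inner alkene carbon with one hydrogen, and C5 is the terminal methylene carbon with two hydrogens. This is a six-membered ring closure by an aryl radical onto an allyl group. One bond forms, C5-C7, and nothing breaks. C5-C9 becomes single, and in the product the unpaired electron sits on C9.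

How near do C5 and C7 stand at the transition state? And what has happened there to the double bond between C5 and C9? The calculation returns C5-C7 of length 2.35 Å at the transition state, with C5-C9 measuring 1.35 Å at the saddle. For comparison, the alkene bond appears with C5-C9 measuring 1.32 Å in the path's first minimum. The new ring bond appears with C5-C7 of length 1.52 Å at the product end of the path, beside C5-C9 at 1.50 Å at the path's end.

How high does the barrier lie, and where does the step finish? For the energies, the scale is gas-phase electronic energy, from the starting minimum. The origin of both geometries and energies is OrbMol v2, which is a neural network potential. This step has a barrier of 3.8 kcal/mol. It finishes with a -35.2 kcal/mol reaction energy, from one end of the path to the other. The path was followed from a single starting conformer. The potential aims to copy ωB97M-V in def2-TZVPD.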